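Which atoms of this silyl amide change their partners, and what sits on each of them?

Start from the groups at the reacting atoms in `C[N:4]([SiH3:1])[C:3](c1ccco1)=[O:9]>>C/[N:4]=[C:3](\c1ccco1)[O:9][SiH3:1]`. On the left, N4 bears a methyl group and a silyl group whose silicon, Si1, carries three hydrogens, and N4 is joined to C3. C3 bears the furan ring, through the ring carbon next to the ring oxygen, and O9 as its carbonyl oxygen. That molecule is an amide with silicon on its nitrogen.

The step drawn here, read from left to right, is a 1,3-shift of a silyl group from nitrogen to oxygen.

On the right stands a silyl imidate. Si1 has passed from N4 to O9: Si1-O9 is the new bond on this side, and Si1-N4 is gone. The drawing changes between N4, C3 and O9 as well: N4-C3 rises to a double bond, and C3-O9 drops to a single bond. N4 now bears only the methyl group beside C3. O9, the carbonyl oxygen on the left, now bridges C3 and Si1. The product is drawn with the methyl group and the furan ring on the same side of the N4-C3 double bond.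

Electronic energies in the gas phase are used throughout; each reaction energy is taken between the reactant and the product, each at its lowest located minimum; the two levels differ in how the energy is computed, not in the structures: the geometries are those of B3LYP-D3(BJ)/def2-SVP.

At B3LYP-D3(BJ)/def2-SVP this step's reaction energy is 5.0 kcal/mol; at B3LYP-D3(BJ)/def2-TZVP it is 3.2 kcal/mol; the shift is -1.8 kcal/mol.

Over 198 counted steps of this class, shifts run from -2.3 kcal/mol to -1.5 kcal/mol in eight cases of ten, with a median of -1.7 kcal/mol; among those counted, this step lies inside that span.

On a further step of the class, the estimate of the reaction energy at B3LYP-D3(BJ)/def2-TZVP is the value at B3LYP-D3(BJ)/def2-SVP less 1.7 kcal/mol, allowing 0.6 kcal/mol, that span's farthest reach from its median; the margin is on the shift between the two levels alone, not on how accurate either level is.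

For this step the rule yields 5.0 kcal/mol less 1.7 kcal/mol, that is 3.3 kcal/mol, where B3LYP-D3(BJ)/def2-TZVP gives 3.2 kcal/mol; the difference, 0.1 kcal/mol, is inside the margin.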